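Which bonds have to be made and broken in `C[C:7](=[CH2:6])[C:8](C#N)=[N+:4]=[N-:2]>>C[C:7]1=[C:8](C#N)[N:4]=[N:2][CH2:6]1`?

The step drawn here, read from left to right, is a 1,5-electrocyclisation of a vinyldiazo compound to a 3H-pyrazole.

One bond forms, C6-N2, between the methylene end of the vinyl part and the terminal nitrogen of the diazo group. No pair of atoms bonded in the reactant comes apart.

What becomes of the bonds along the carbon chain? C6-C7 drops to a single bond, and C7-C8 rises to a double bond; next to the chain, C8-N4 drops to a single bond.

What is each molecule? The reactant is one open-chain molecule in which C8 carries the diazo group, with N4 drawn with a positive charge and N2 with a negative one. The product is also one molecule, and it contains a single five-membered ring. N4 and N2 carry no formal charge in it.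

What sits at the reacting carbons? C7 bears a methyl group, C8 a cyano group, and C6 two hydrogens.

For both reaction energies the reactant side's energy is taken off the product side's: a difference between the reactant and the product, each at its lowest located minimum; energies, geometries and harmonic frequencies alike come from B3LYP-D3(BJ)/def2-SVP, gas phase; the class is one in which one molecule becomes another; each species counts as an ideal gas at 1 atm, 298.15 K. The correction of this step is +1.7 kcal/mol: its reaction energy is -8.0 kcal/mol in electronic energy and -6.3 kcal/mol in free energy. +1.3 kcal/mol is the entropy term by itself: with the count of molecules unchanged, translation carries over and rotation nearly so; the remaining +0.4 kcal/mol of the correction comes from zero-point energy and thermal enthalpy. Over all 14,077 computed steps in which one molecule becomes another, whatever their class, none larger than 26 non-hydrogen atoms, the corrections have their median at 0.0 kcal/mol; -1.7 kcal/mol to +2.8 kcal/mol holds four in five; so a step of no known class is estimated by its electronic reaction energy unchanged, with 2.8 kcal/mol as the margin. Within the class, over 97 counted steps, the correction has its median at +1.8 kcal/mol; +1.0 kcal/mol to +2.4 kcal/mol holds four of five; this step's own correction lies inside that range. For a further step of the class: add 1.8 kcal/mol to its electronic reaction energy to obtain the one in free energy; margin 0.8 kcal/mol (how far that range reaches from its median); both margins are on the correction between the two kinds of energy, neither on the level's own error. This step by the coarser rule: -8.0 kcal/mol unchanged, against -6.3 kcal/mol from the calculation, a gap of 1.7 kcal/mol, inside that rule's margin of 2.8 kcal/mol. With the class's median instead, -8.0 kcal/mol plus 1.8 kcal/mol makes -6.2 kcal/mol, 0.1 kcal/mol away from the computed -6.3 kcal/mol, inside the class's margin of 0.8 kcal/mol; of the two the class's rule lands nearer.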